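The bonds that have to be made in `CO[C:2](=[CH2:1])[C:7](OC)=[CH2:5].c1coc([C:6](c2ccco2)=[S:3])c1>>CO[C:2]1=[C:7](OC)[CH2:5][S:3][C:6](c2ccco2)(c2ccco2)[CH2:1]1` are C1-C6 and C5-S3, and no bond has to be broken outright. As drawn, from left to right, this step is a hetero-Diels-Alder reaction of a diene with a thiocarbonyl compound. The diene `[CH2:1]=[C:2](OC)[C:7](=[CH2:5])OC` is a chain of four carbons, C1, C2, C7 and C5, with the double bonds C1-C2 and C7-C5 at its two ends and the single bond C2-C7 between them. Each inner carbon, C2 and C7, bears a methoxy group, and each outer carbon, C1 and C5, is an unsubstituted methylene end. The thiocarbonyl partner `[S:3]=[C:6](c1ccco1)c1ccco1` is a thioketone: C6 is double-bonded to the sulfur S3 and carries two furan rings, each attached through the ring carbon next to the ring oxygen. C1-C2 drops to a single bond, C7-C5 drops to a single bond, C6-S3 drops to a single bond, and C2-C7 rises to a double bond. The product `CO[C:7]1=[C:2](OC)[CH2:1][C:6](c2ccco2)(c2ccco2)[S:3][CH2:5]1` has a new six-membered ring of five carbons and one sulfur, in which S3 is a thioether sulfur between C5 and C6, C6 is a saturated carbon bearing both furan rings, and the one ring double bond joins the methoxy-bearing carbons C2 and C7. Geometries from B3LYP-D3(BJ)/def2-SVP; on them electronic energies in the gas phase, barriers from the separated molecules. Between B3LYP-D3(BJ)/def2-SVP and B3LYP-D3(BJ)/def2-TZVP this step's barrier moves by +3.1 kcal/mol: from 10.2 kcal/mol to 13.3 kcal/mol. In its class the 148 steps computed alike have a median move of +3.6 kcal/mol; eight of ten moves range from +2.6 kcal/mol to +4.5 kcal/mol: this step lies inside that span. Take what B3LYP-D3(BJ)/def2-SVP gives for the barrier of a next step computed alike, add the class's median, and the result estimates the B3LYP-D3(BJ)/def2-TZVP barrier within an allowance of 1.0 kcal/mol: for eight of ten or more of the counted steps the allowance was enough. Left as they are, this step's two barriers are 3.1 kcal/mol apart; counting the median in, the sum is 13.8 kcal/mol, the distance 0.5 kcal/mol: within the allowance. This step is one of the 148 steps counted.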